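Student: Which bonds, named by their atom labels, have to be made and broken in `COc1ccc([CH:9]=[N+:3]=[N-:6])cc1.C[C:8]#[C:1]Br>>COc1ccc([C@@H:9]2[N:3]=[N:6][C:1](Br)=[C:8]2C)cc1`?

Tutor: The atom labels in the drawing name those bonds.

As drawn, from left to right, this step is a 1,3-dipolar cycloaddition of a diazo compound to an alkyne.

Two bonds have to be made: C9-C8 and N6-C1. No bond has to be broken. C9-N3 drops to a single bond, and C8-C1 drops to a double bond.

Now take the molecules one at a time. In the diazo compound, C9 carries one hydrogen and a benzene ring, and that ring has a methoxy group at the position para to C9. C9 is doubly bonded to N3, which carries a formal positive charge, and N3 is doubly bonded to the terminal nitrogen N6, which carries a formal negative charge. The alkyne has three carbons in its chain: C8 carries a methyl group, C1 carries bromine, and a triple bond joins C8 to C1.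

The way the two molecules join is fixed by the drawing: C9 bonds to the methyl-bearing C8, and N6 bonds to the bromine-bearing C1. In the product, the five atoms C9, N3, N6, C1 and C8 make one ring, and neither nitrogen carries a formal charge. C9 has four different neighbours there, namely hydrogen, the aryl carbon, N3 and C8, and the drawing gives it one definite configuration.

The level is B3LYP-D3(BJ)/def2-SVP throughout, and the kind of energy is electronic; the zero of every barrier is the separated molecules; no structure was relaxed in a solvent model: each such model acts on the gas-phase geometries as they are.

For this step the calculation gives a barrier of 13.7 kcal/mol in a conductor-like polarizable continuum model of acetonitrile and of 13.2 kcal/mol in the SMD (solvation model based on density) continuum model of acetonitrile; the shift with the change of model is -0.5 kcal/mol.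

With 520 steps of this class counted, the median of the shifts is -0.8 kcal/mol, and -1.3 kcal/mol to -0.2 kcal/mol is the span of eight in ten; this step, itself counted, lies within that span.

Should a further step of the class come up, the estimate of the barrier in the SMD model of acetonitrile is the value in the conductor-like model of acetonitrile less 0.8 kcal/mol, the margin being 0.6 kcal/mol, the farthest that the span runs from its median; the margin takes up the spread of the shift: how near a continuum model comes to a real solvent is another matter; the margin of this class is larger than half of its median shift (0.6 kcal/mol against 0.8 kcal/mol): in eight of ten counted steps the barrier shifts the same way, by -1.3 kcal/mol at one end and -0.2 kcal/mol at the other.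

This step's barrier by the rule is 13.7 kcal/mol less 0.8 kcal/mol, which is 12.9 kcal/mol, while the SMD model of acetonitrile gives 13.2 kcal/mol, and that leaves 0.3 kcal/mol, inside the margin; with nothing taken off the gap would be 0.5 kcal/mol.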